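`O=C1CC[N+:8](=[CH2:3])[N-:1]1.C[C:2]#[C:4]C(F)(F)F`

Two bonds to make, C3-C2 and N1-C4, and none to break, in `O=C1CC[N+:8](=[CH2:3])[N-:1]1.C[C:2]#[C:4]C(F)(F)F>>C[C:2]1=[C:4](C(F)(F)F)[N:1]2C(=O)CC[N:8]2[CH2:3]1`. As drawn, from left to right, this step is a 1,3-dipolar cycloaddition of an azomethine imine to an alkyne. The azomethine imine is a five-membered ring: N1, N8, two ring methylene groups and a carbonyl carbon, with N1 bonded directly to that carbonyl carbon and to N8. Note the charges as drawn: N8 carries the formal positive charge and a double bond out of the ring to the methylene carbon C3, while N1 carries the formal negative charge. The alkyne is unsymmetrical: C2 bears a methyl group, C4 a trifluoromethyl group. Watch the pairing here: C3 bonds to the methyl-bearing C2, and N1 bonds to C4, the carbon with the trifluoromethyl group. C3-N8 drops to a single bond, and C2-C4 goes from triple to double. New in the product is a five-membered ring of N1, C4, C2, C3 and N8, sharing N1 and N8 with the old ring, and no formal charge remains. Geometries from B3LYP-D3(BJ)/def2-SVP; on them electronic energies in the gas phase, barriers from the separated molecules. This step's barrier is 12.5 kcal/mol at M06-2X/def2-TZVP and 11.1 kcal/mol at ωB97M-V/def2-TZVP: it moves by -1.4 kcal/mol. The moves of 392 steps computed alike in its class have the median -1.1 kcal/mol; between -1.6 kcal/mol and -0.5 kcal/mol fall eight of ten moves: this step lies inside that span. What carries over to a next step computed alike is the barrier at M06-2X/def2-TZVP plus the class's median, with an allowance of 0.6 kcal/mol, as an estimate of the barrier at ωB97M-V/def2-TZVP: of the steps counted, eight of ten or more bear that out. Taken as it is, this step's barrier at M06-2X/def2-TZVP misses the one at ωB97M-V/def2-TZVP by 1.4 kcal/mol; adding the median gives 11.4 kcal/mol and leaves 0.3 kcal/mol: within the allowance. The 392 steps counted include this step.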